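What do the drawn structures alone tell? In `COC(=O)C[N+:7](=[CH2:1])[O-:8]` the methylene carbon C1 is doubly bonded to the positively charged nitrogen N7, which bears the negatively charged oxygen O8 and a methylene group that leads to a methyl ester. In `O=C1OC[CH:5]=[CH:4]1` the double bond C4-C5 lies inside a ring of five atoms; C4 stands next to the lactone carbonyl carbon, and C5 stands next to the ring methylene group that is attached to the ring oxygen.

The product `COC(=O)C[N:7]1[CH2:1][C@H:4]2C(=O)OC[C@H:5]2[O:8]1` names the changes. C1-C4 forms and O8-C5 forms. C1-N7 drops to a single bond, and C4-C5 drops to a single bond. The formal charges on N7 and O8 are gone. At the transition state the reacting atoms form a ring of five atoms, and its shape is endo.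

How high is the saddle point? Above what is it counted, and in which kind of energy? A number says nothing until this is settled. The convention comes before any value: energies are given in electronic energy at ωB97M-V/def2-TZVP//B3LYP-D3(BJ)/def2-SVP in the gas phase, unless something else is named, and a barrier is counted from the separated molecules.

On that footing the computed saddle point has a barrier in electronic energy above the separated molecules at ωB97M-V/def2-TZVP//B3LYP-D3(BJ)/def2-SVP in the gas phase that comes to 7.8 kcal/mol.

Is this the one number that the same geometry yields? What do the other levels return for it? Side by side, with the saddle point and the minima on both sides kept as optimised at B3LYP-D3(BJ)/def2-SVP, the barrier in electronic energy above the separated molecules in the gas phase comes to 0.0 kcal/mol at B3LYP-D3(BJ)/def2-SVP, 0.0 kcal/mol at B3LYP-D3(BJ)/6-31G(d), 6.3 kcal/mol at PBE0-D3(BJ)/def2-TZVP and 7.8 kcal/mol at ωB97M-V/def2-TZVP.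

How does each value stand against the level at which the geometry itself was optimised? For the other small basis set, going from B3LYP-D3(BJ)/def2-SVP to B3LYP-D3(BJ)/6-31G(d)//B3LYP-D3(BJ)/def2-SVP, in electronic energy in the gas phase, moves the barrier, counted from the separated molecules, by 0.0 kcal/mol, which counts as about the same. For the other functional, going from B3LYP-D3(BJ)/def2-SVP to PBE0-D3(BJ)/def2-TZVP//B3LYP-D3(BJ)/def2-SVP, in electronic energy in the gas phase, raises the barrier, counted from the separated molecules, by 6.3 kcal/mol.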